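`COC(OC)[C@H]1C[C@@H:7]2[C:5](=O)[O:3][C@H:8]1[CH:4]=[CH:6]2`

C7-C5 and C8-O3: what becomes of these two bonds in `COC(OC)[C@H]1C[C@@H:7]2[C:5](=O)[O:3][C@H:8]1[CH:4]=[CH:6]2>>O=[C:5]=[O:3].COC(OC)[C@H]1C[CH:7]=[CH:6][CH:4]=[CH:8]1`? C7-C5 breaks and C8-O3 breaks, and no new bond joins atoms that were apart.

The step drawn here, read from left to right, is a retro-Diels-Alder loss of carbon dioxide from the bicyclic adduct of a 2-pyrone and an alkene.

What does the starting molecule look like around these bonds? It is a bicycle with C7 and C8 as its bridgeheads, each bearing one hydrogen. Three bridges of two atoms join them, and any two of the bridges make a six-membered ring. One bridge is C5-O3, with a carbonyl oxygen on C5, C5 bound to C7 and O3 bound to C8. The second is C6-C4, drawn as a double bond, with C6 on C7 and C4 on C8. The third is saturated: a methylene group on C7, and on C8 a ring carbon that carries a dimethoxymethyl group.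

What is new in the two products? O3-C5 rises to a double bond, which leaves C5 in carbon dioxide with two doubly bonded oxygens. In the six-carbon ring, C7-C6 rises to a double bond, C4-C8 rises to a double bond, and C6-C4 drops to a single bond.

Both barriers count from the reactant at its lowest located minimum, at B3LYP-D3(BJ)/def2-SVP, with geometries and harmonic frequencies of that level, as an ideal gas at 298.15 K and 1 atm; in this class one molecule passes through the saddle point.

From electronic to Gibbs free energy a barrier adds three changes: zero-point energy, thermal enthalpy, and entropy times minus the temperature.

This step's barrier is 31.7 kcal/mol in electronic energy and 28.5 kcal/mol in free energy: a correction of -3.2 kcal/mol.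

By itself the entropy term is -1.1 kcal/mol: on one molecule's way to the saddle point, translation and nearly all rotation stay as they were.

Counted over 244 of the class's steps, the correction has a median of -3.0 kcal/mol; the middle four fifths reach from -3.5 kcal/mol to -2.6 kcal/mol; the step told here lies inside that range.

For a further step of the class: its electronic barrier less 3.0 kcal/mol, margin 0.5 kcal/mol: enough in at least four of five counted steps.

Here: 31.7 kcal/mol less 3.0 kcal/mol leaves 28.7 kcal/mol, against 28.5 kcal/mol computed: 0.2 kcal/mol apart, inside the margin.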